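`[Cu:2]<-1([B:4]2OCCO2)(<-[CH2:1]=[CH:3]1Cn1c(=O)n2c(cn1)c(C)nc2C(C)C)<-[C:5]1N(C=CN1c1c(C)cc(cc1C)C)c1c(cc(C)cc1C)C`

On both sides of this step the carbene at C5 stays on Cu2, B4 keeps its oxygen-bearing ring, and the fused heterocycle stays on the methylene at C3. Here is the step: `[Cu:2]<-1([B:4]2OCCO2)(<-[CH2:1]=[CH:3]1Cn1c(=O)n2c(cn1)c(C)nc2C(C)C)<-[C:5]1N(C=CN1c1c(C)cc(cc1C)C)c1c(cc(C)cc1C)C>>[Cu:2]([C@H:3]([CH2:1][B:4]1OCCO1)Cn1c(n2c(cn1)c(nc2C(C)C)C)=O)<-[C:5]1N(C=CN1c1c(cc(cc1C)C)C)c1c(cc(cc1C)C)C`

Arrows mark atoms through which ligands lend electrons to the metal, and neighbouring carbons with arrows are held side-on as one unit. The ligands of Cu2 at the start include a dimesityl imidazolylidene carbene and a boryl group. As drawn, C1-B4 forms, and Cu2-B4 and Cu2-C1 break. The step is the shift of a boryl group from copper to the end carbon of a bound alkene. All three points were computed with paired spins, as a singlet. Both energies and geometries were obtained with OrbMol v2 (a neural network potential); OrbMol v2 approximates ωB97M-V/def2-TZVPD, and a small network taught at that level on like steps corrected geometries and energies alike. No other reactive group of the molecule was tested. The direction of addition was fixed by the drawing and not found by the calculation, and the direction with Cu2 on C1 is not part of this account.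

The forecaster was given the drawing, the kind of step, the method and a note on the starting form, but no number. The forecaster read the start as a side-on alkene complex in which the strongly donating boryl group left the metal electron-rich, with copper pushing density into the alkene's empty orbital while the empty orbital on B4 accepted density from the alkene. From that it expected a low saddle point, early to middling, with B4 sliding towards C1 while Cu2 still held it. It reasoned that boron could reach the unhindered end carbon C1 easily, and that C3, carrying the methylene with its electron-withdrawing heterocycle, was the better site for copper, as it could stabilise the developing carbon-metal bond. It judged that the boron ring added little crowding, that its oxygens weakened the acceptor power of boron only moderately, and that the mesityl wings flanking copper stayed mainly out of the reaction's way and cost only a little. Even so, it argued that the alkene had to give up its back-bonded stabilisation, which set a real barrier from this bound minimum. For the overall change it reasoned that a weak copper-boron bond and an alkene pi bond were traded for a strong carbon-boron bond and a copper-carbon sigma bond, clearly downhill, perhaps helped by a weak contact between boron and copper or by a nearby heteroatom. Last, it expected the copper-boron bond to stretch only modestly at the saddle point, as boron stayed bridged between the metal and C1.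

Now the calculation. Counting starts at the starting minimum, in gas-phase electronic energy. The step costs a 10.5 kcal/mol barrier. The barrier belongs to a single initial conformer. The guess for the barrier, 11.0 kcal/mol, ended up 0.5 kcal/mol too high. The second minimum sits 22.1 kcal/mol below the first. The guess for end minus start, -24.0 kcal/mol, proved 1.9 kcal/mol too low. That leaves a return barrier of 32.6 kcal/mol.

On to the geometry, starting at the metal. Cu2-B4 runs from 2.04 Å in the first minimum to 2.08 Å in the transition structure. For Cu2-B4 at the saddle the guess came to 2.14 Å, 0.06 Å too long. Cu2-C1 is 2.00 Å in the first minimum, 2.01 Å in the transition structure and 2.99 Å in the second minimum. In the first minimum Cu2-C3 is 2.09 Å, at the saddle point 2.00 Å, in the second minimum 1.96 Å. Cu2-C5 is 1.89 Å at the saddle, against 1.96 Å in the first minimum and 1.93 Å in the second minimum. Then the old alkene carbons. C3-C1 stands at 1.49 Å in the transition structure, against 1.40 Å in the first minimum and 1.55 Å in the second minimum. In the second minimum C1-B4 is 1.55 Å. No length is given for C1-B4 at the saddle, where the method is less certain.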